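`CC(=O)O[C@:5]1(C)[CH2:9][CH:7]=[N:4]1>>CC(=O)O/[C:5](C)=[N:4]/[CH:7]=[CH2:9]`

`COc1cccc([C@:5]2(C)[CH2:9][CH:7]=[N:4]2)c1>>COc1cccc(/[C:5](C)=[N:4]/[CH:7]=[CH2:9])c1`

Taken from left to right as drawn, the one reaction is a four-electron ring opening of a 1-azetine and so is the other.

The single change between the two structures is the group on C5: an acetoxy group in the acetoxy member, a 3-methoxyphenyl group in the 3-methoxyphenyl member. On the left-hand side of each reaction I see a four-membered ring of C5, C9, C7 and N4, with a double bond between C7 and N4 and a methyl group next to the varied group on C5. On the right-hand side stands an open chain: a methylene end at C9, then C7, N4 and C5 in a row. C9-C5 breaks. The right-hand side has no bond between two atoms that were unbonded on the left. C9-C7 rises to a double bond, N4-C5 rises to a double bond, and C7-N4 drops to a single bond. The varied group sits directly on C5 on both sides, on an atom whose bonds change. In the acetoxy member it is tied to C5 through its single-bonded oxygen, and the carbonyl carbon is two bonds from C5. In the 3-methoxyphenyl member a ring carbon is tied to C5, and the methoxy group stands meta to that carbon, its oxygen four bonds from C5.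

The four numbers rest on the structures optimised at B3LYP-D3(BJ)/def2-SVP; either member's reaction energy is a difference between the reactant and the product, each at its lowest located minimum: right-hand side less left-hand side; two reaction energies within 1.0 kcal/mol of each other are too close to call; otherwise the more negative one is named as the lower; neither the kind of energy nor the medium changes: each number is an electronic reaction energy in the gas phase.

At B3LYP/def2-SVP the reaction energy of the acetoxy member is -11.6 kcal/mol and that of the 3-methoxyphenyl member -14.0 kcal/mol; the 3-methoxyphenyl member's reaction energy is the lower of the two, by 2.4 kcal/mol.

At B3LYP-D3(BJ)/def2-SVP, -10.4 kcal/mol is computed as the reaction energy of the acetoxy member, -12.5 kcal/mol as that of the 3-methoxyphenyl member: the 3-methoxyphenyl member is lower in reaction energy by 2.1 kcal/mol.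

The difference, the 3-methoxyphenyl member's reaction energy less the acetoxy member's, is itself a reaction energy: that of a formal exchange, the 3-methoxyphenyl member's reaction run forwards and the acetoxy member's run backwards.

As the level changes, the acetoxy member's reaction energy shifts by +1.2 kcal/mol, the 3-methoxyphenyl member's by +1.5 kcal/mol; with its sign, the difference is -2.4 kcal/mol before and -2.1 kcal/mol after the change, 0.3 kcal/mol apart.

For this class the count runs over 399 pairs, which draw on 336 reactions: this change of level shifts a reaction energy by 1.0 kcal/mol and the difference within a pair by 0.3 kcal/mol, median sizes; in eight pairs out of ten the difference changes by at most 0.7 kcal/mol; a lower member can be named at B3LYP/def2-SVP in 312 pairs: at B3LYP-D3(BJ)/def2-SVP the same member is lower in 297, the other in 1, and the call is too close in 14; this pair is part of that count.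

For one more pair from the class, the difference at B3LYP/def2-SVP serves as the estimate at B3LYP-D3(BJ)/def2-SVP, to within 0.7 kcal/mol eight times out of ten; the ranking is kept in 297 of 312 ranked pairs; one reaction energy alone shifts by 1.0 kcal/mol in the median, at least double the 0.3 kcal/mol of a difference; the counts compare one setting with the other and give no verdict on either level.

This pair: a change of 0.3 kcal/mol in the difference, within the 0.7 kcal/mol that covers eight pairs in ten; and the 3-methoxyphenyl member keeps the lower reaction energy from B3LYP/def2-SVP to B3LYP-D3(BJ)/def2-SVP.

How often such an estimate holds was counted on some computed cases of the class; for further cases it may hold less often.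

On the same geometries the more reliable ωB97M-V/def2-TZVP gives reaction energies of -4.7 kcal/mol for the acetoxy member and -5.4 kcal/mol for the 3-methoxyphenyl member. By those values the two reaction energies are too close to rank.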